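Which bonds have to be made and which broken in `CC(C)(C)[C:3](=[O:8])[CH-:2][N+:1]#[C:6]C1OCCO1>>CC(C)(C)[c:3]1[o:8][c:6](C2OCCO2)[n:1][cH:2]1`? One new bond appears, C6-O8, and the drawing shows none that breaks. The rest of the skeleton must be rewritten around it: C3-O8 drops to a single bond, C2-C3 rises to a double bond, and the triple bond C6-N1 drops to a double bond. On the left, N1 bears a formal positive charge and C2 a formal negative one; on the right, both charges are gone.

The step drawn here, read from left to right, is a ring closure of a C-acyl nitrile ylide to an oxazole.

What has to be known now? How high does the saddle point stand on the way to the ring? And what does that height mean, when one saddle point can be quoted as several numbers? Each kind of energy has to be examined on its own before anyone calls a figure the barrier.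

The terms of the count must be fixed: what follows is electronic energy at ωB97M-V/def2-TZVP on geometries from B3LYP-D3(BJ)/def2-SVP in the gas phase, with each barrier counted from the reactant at its lowest located minimum, wherever nothing else is named. On that footing, the ring closure has a barrier of 1.3 kcal/mol at ωB97M-V/def2-TZVP//B3LYP-D3(BJ)/def2-SVP in the gas phase, in electronic energy, above the reactant at its lowest located minimum. What happens once vibrations enter the count? With zero-point energy included, the step shows a barrier of 1.1 kcal/mol at ωB97M-V/def2-TZVP//B3LYP-D3(BJ)/def2-SVP in the gas phase, in electronic energy with zero-point energy, above the reactant at its lowest located minimum. What does enthalpy say? Here the step carries a barrier of 0.6 kcal/mol at ωB97M-V/def2-TZVP//B3LYP-D3(BJ)/def2-SVP in the gas phase, in enthalpy, above the reactant at its lowest located minimum. And harmonic free energy? The calculation places the step at a barrier of 2.2 kcal/mol at ωB97M-V/def2-TZVP//B3LYP-D3(BJ)/def2-SVP in the gas phase, in free energy (harmonic, 1 atm), above the reactant at its lowest located minimum.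

A sceptic also asks how this shift looks at a second level. At B3LYP-D3(BJ)/def2-SVP in the gas phase, free energy (harmonic, 1 atm) in place of electronic energy moves the barrier, counted from the reactant at its lowest located minimum, by 0.9 kcal/mol: the two values count as about the same.

The harmonic treatment of soft vibrations is the next thing to question. The treatment of low modes after Grimme gives each vibration an entropy between that of a harmonic oscillator and that of a free rotor, the softer the vibration the closer to the rotor, while zero-point energy and enthalpy stay harmonic. Treated this way, free energy gives the step a barrier of 1.8 kcal/mol at ωB97M-V/def2-TZVP//B3LYP-D3(BJ)/def2-SVP in the gas phase, in free energy (low modes after Grimme, 1 atm), above the reactant at its lowest located minimum.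

One item remains open: the standard state. For harmonic free energy, the alternative standard state yields a barrier of 2.2 kcal/mol at ωB97M-V/def2-TZVP//B3LYP-D3(BJ)/def2-SVP in the gas phase, in free energy (harmonic, 1 M), above the reactant at its lowest located minimum. For low modes after Grimme, it yields a barrier of 1.8 kcal/mol at ωB97M-V/def2-TZVP//B3LYP-D3(BJ)/def2-SVP in the gas phase, in free energy (low modes after Grimme, 1 M), above the reactant at its lowest located minimum.

Where does the step lead?

The step has a -39.2 kcal/mol reaction energy at B3LYP-D3(BJ)/def2-SVP in the gas phase, in electronic energy, between the minima at the two ends of the path.

The step has a -48.1 kcal/mol reaction energy at ωB97M-V/def2-TZVP//B3LYP-D3(BJ)/def2-SVP in the gas phase, in electronic energy, between the minima at the two ends of the path.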